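Start with the drawing and see what sits on each reacting atom. In the alkyne `C[C:5]#[CH:4]`, C5 carries a methyl group and C4 carries one hydrogen, at the open end of the triple bond. In the sulfenic acid `FC(F)[S:1][OH:3]`, S1 carries a difluoromethyl group and O3, and O3 carries H3, the only hydrogen on that oxygen. The step as drawn is `C[C:5]#[CH:4].FC(F)[S:1][OH:3]>>C/[CH:5]=[CH:4]/[S@@:1](C(F)F)=[O:3]`. The step drawn here, read from left to right, is a syn addition of a sulfenic acid to an alkyne over five centres, giving the vinyl sulfoxide.

Which carbon takes which atom? H3 leaves O3 and ends on C5, next to the methyl group. S1 ends on C4, next to the hydrogen that C4 already had. So C5-H3 and C4-S1 are new bonds, and O3-H3 breaks. That leaves O3 with no hydrogen and with S1 as its only neighbour. C5-C4 is a triple bond on the left and a double bond on the right, and S1-O3 goes from a single bond to a double bond. The drawing sets the methyl group and S1 trans across the C5-C4 double bond. Five atoms are in play: C4, C5, H3, O3 and S1.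

For everything that comes next, energies are given in electronic energy at B3LYP-D3(BJ)/def2-SVP in the gas phase and a barrier is counted from the complex of the two partners, unless something else is named. For the bonds, bond orders are Wiberg bond orders in the IAO basis.

The atoms to watch in the computed path are H3, with O3 and C5 as its partners, and S1, with C4 as its partner. 3% into the stretch of the path in which the bonds change, the electronic energy at B3LYP-D3(BJ)/def2-SVP in the gas phase stands at 11.3 kcal/mol above the complex of the two partners; C5-H3 is 1.90 Å long (bond order 0.07), C4-S1 is 2.70 Å long (0.09), O3-H3 is 0.99 Å long (0.78).

Where does the transition state lie? 40% of the stretch of the path in which the bonds change lies before the transition state; at the transition state the three forming and breaking bonds stand, on average, at 41% of their change in bond order; under 40% counts as early and over 60% as late, so it is central; the per cent of the stretch measures something else, the place on the way.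

Next, look again at the bonds to H3 and to S1. 40% into the stretch of the path in which the bonds change, the electronic energy at B3LYP-D3(BJ)/def2-SVP in the gas phase stands at 22.3 kcal/mol above the complex of the two partners; C5-H3 is 1.41 Å long (bond order 0.38), C4-S1 is 2.37 Å long (0.39), O3-H3 is 1.19 Å long (0.49). From the point at 40% of that stretch the energy has 35.3 kcal/mol yet to fall to the minimum at the product end of the path. The calculation gives a reaction energy that comes to -13.0 kcal/mol between the minima at the two ends of the path, in electronic energy at B3LYP-D3(BJ)/def2-SVP in the gas phase.

How high is the climb over the whole step? In the calculation the step has a barrier that comes to 22.3 kcal/mol above the complex of the two partners, in electronic energy at B3LYP-D3(BJ)/def2-SVP in the gas phase. Beside it stands a barrier that comes to 25.4 kcal/mol above the complex of the two partners, in electronic energy at ωB97M-V/def2-TZVP//B3LYP-D3(BJ)/def2-SVP in the gas phase.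

And do the bonds change together or one after the other? Along the path O3-H3 and C5-H3 change together, and at the transition state, O3-H3 and C5-H3 are about equally far along. Bond by bond, C5-H3 reaches half of its change at 42% of the stretch of the path in which the bonds change; O3-H3 reaches half of its change at 42% of that stretch; C4-S1 reaches half of its change at 43% of that stretch.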